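Student: Which bonds change in this step, `C(/c1oc(-c2[c:9]c(c(C(O)=O)cc2)OC[CH:8]=[CH2:2])cc1C)=C1/NC(NC1=O)=S>>C1(=S)N/C(=C\c2c(cc(-c3[c:9]4[CH2:2][CH:8]COc4c(C(=O)O)cc3)o2)C)C(=O)N1`, and what is the barrier?

Tutor: Take the bonds by their labels. C2-C9 is the one new bond: it forms between C2, the terminal methylene carbon of the allyl group, and C9, a carbon of the benzene ring. C2-C8 is the double bond of the allyl group, and in the product it drops to a single bond. The drawing shows no bond that breaks. As drawn, the step is a six-membered ring closure by an aryl radical on an allyl group.

Now look at what surrounds the reacting atoms. C9 carries no hydrogen in the reactant, and its two ring neighbours bear the allyloxy oxygen and the furan ring. The oxygen-bearing carbon has the carboxylic acid group on its other side. C8 carries the methylene group that links it to that oxygen, and C2 is the open end of the chain. In the product, C8 is the carbon drawn with the unpaired electron.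

Two questions are open. How close are C2 and C9 in the transition state, and how long is C2-C8 there? The transition state has a C2-C9 distance of 2.30 Å at the transition state and C2-C8 at 1.35 Å in the transition structure. Now compare the two other structures. The reactant has C2-C8 measuring 1.32 Å in the path's first minimum. The product has C2-C9 of length 1.52 Å in the path's last minimum and C2-C8 at 1.48 Å in the path's last minimum.

That brings us to your second question, the energy. For the numbers here, the zero is the starting minimum, in gas-phase electronic energy. The source of the energies and geometries is a neural network potential named OrbMol v2. How high is the climb? The reactant faces a barrier of 7.4 kcal/mol. And where does the step come to rest? The calculation puts it at a reaction energy of -35.2 kcal/mol, from start to end of the path. One initial conformer lies behind the barrier. The potential imitates ωB97M-V/def2-TZVPD.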